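Question: for the addition of `C[Si](C)(C)[N:9]=[N+:6]=[N-:4]` to `[CH2:8]=[CH:2][N+](=O)[O-]`, how does the computed barrier depend on the level of theory at which the energy is evaluated?

The bonds change in a ring of five atoms at the saddle point: N9, N6 and N4 of the azide, C8 and C2 of the alkene. In labelled form the step is `C[Si](C)(C)[N:9]=[N+:6]=[N-:4].O=[N+]([O-])[CH:2]=[CH2:8]>>C[Si](C)(C)[N:9]1[N:6]=[N:4][CH2:8][C@@H:2]1[N+](=O)[O-]`. N9 carries the trimethylsilyl group and N4 is the free end of the azide chain. C2 carries the nitro group and C8 is the methylene end. Two bonds form: N9-C2 is a new bond, and N4-C8 is a new bond. The alkene bond C2-C8 drops to a single bond, and so does N9-N6. The product `C[Si](C)(C)N1N=NC[C@@H]1[N+](=O)[O-]` therefore holds the silyl-bearing nitrogen next to the nitro-bearing carbon.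

The saddle point and the minima on both sides were optimised at B3LYP-D3(BJ)/def2-SVP in the gas phase; every other level is a single point on those structures. A word on convention comes here: unless something else is named, an energy here is an electronic energy at B3LYP-D3(BJ)/def2-SVP in the gas phase, and a barrier is counted from the separated molecules.

What does a change of level do to the height of this one saddle point? What does it do to the energy of reaction?

The shifts are taken level by level. To begin, going from B3LYP-D3(BJ)/def2-SVP to PBE0-D3(BJ)/def2-TZVP//B3LYP-D3(BJ)/def2-SVP, in electronic energy in the gas phase, raises the barrier, counted from the separated molecules, by 4.3 kcal/mol. Next, going from B3LYP-D3(BJ)/def2-SVP to ωB97M-V/def2-TZVP//B3LYP-D3(BJ)/def2-SVP, in electronic energy in the gas phase, raises the barrier, counted from the separated molecules, by 7.2 kcal/mol. With the basis set of the geometry kept, going from B3LYP-D3(BJ)/def2-SVP to ωB97X-D/def2-SVP//B3LYP-D3(BJ)/def2-SVP, in electronic energy in the gas phase, raises the barrier, counted from the separated molecules, by 4.1 kcal/mol. Finally, going from B3LYP-D3(BJ)/def2-SVP to ωB97X-D/def2-TZVP//B3LYP-D3(BJ)/def2-SVP, in electronic energy in the gas phase, raises the barrier, counted from the separated molecules, by 10.0 kcal/mol.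

Now the barriers themselves, in that order of levels. The starting value is a barrier of 10.1 kcal/mol in electronic energy above the separated molecules at B3LYP-D3(BJ)/def2-SVP in the gas phase. The single points then yield a barrier of 14.4 kcal/mol in electronic energy above the separated molecules at PBE0-D3(BJ)/def2-TZVP//B3LYP-D3(BJ)/def2-SVP in the gas phase. After it stands a barrier of 17.2 kcal/mol in electronic energy above the separated molecules at ωB97M-V/def2-TZVP//B3LYP-D3(BJ)/def2-SVP in the gas phase. The remaining pair is a barrier of 14.2 kcal/mol in electronic energy above the separated molecules at ωB97X-D/def2-SVP//B3LYP-D3(BJ)/def2-SVP in the gas phase and a barrier of 20.1 kcal/mol in electronic energy above the separated molecules at ωB97X-D/def2-TZVP//B3LYP-D3(BJ)/def2-SVP in the gas phase.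

The energies of reaction complete the answer. The calculation finds a reaction energy of -27.0 kcal/mol in electronic energy between the separate, relaxed molecules of the two sides at B3LYP-D3(BJ)/def2-SVP in the gas phase. The next entry is a reaction energy of -27.9 kcal/mol in electronic energy between the separate, relaxed molecules of the two sides at PBE0-D3(BJ)/def2-TZVP//B3LYP-D3(BJ)/def2-SVP in the gas phase. Then comes a reaction energy of -29.1 kcal/mol in electronic energy between the separate, relaxed molecules of the two sides at ωB97M-V/def2-TZVP//B3LYP-D3(BJ)/def2-SVP in the gas phase. The closing pair is a reaction energy of -33.2 kcal/mol in electronic energy between the separate, relaxed molecules of the two sides at ωB97X-D/def2-SVP//B3LYP-D3(BJ)/def2-SVP in the gas phase and a reaction energy of -25.4 kcal/mol in electronic energy between the separate, relaxed molecules of the two sides at ωB97X-D/def2-TZVP//B3LYP-D3(BJ)/def2-SVP in the gas phase.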